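How far along its path does the saddle point of the step `COC(=O)[N-:2][N+:6](C)=[CH2:4].[CH:9]#[CH:7]>>COC(=O)[N:2]1[N:6](C)[CH2:4][CH:9]=[CH:7]1` lie, and where does that place stand among the steps of its class?

Two bonds have to be made, C4-C9 and N2-C7. No bond breaks outright. C4-N6 drops to a single bond, and C9-C7 drops to a double bond. These four bonds are the whole of the change at the reacting atoms.

As drawn, from left to right, this step is a 1,3-dipolar cycloaddition of an azomethine imine to an alkyne.

The azomethine imine is `[CH2:4]=[N+:6](C)[N-:2]C(=O)OC`. Its reacting chain runs from N2 through N6 to C4. N2 carries the formal negative charge, N6 carries the formal positive charge, and C4 is a methylene end joined to N6 by a double bond. Outside the chain, N2 bears a methyl ester group, attached through the carbonyl carbon of that group. N6 bears a methyl group. C4 bears two hydrogens and nothing else besides its bond to N6. The two ends of the chain are therefore different as drawn: a nitrogen with an ester group on it at one end, a bare methylene carbon at the other, and the methyl-bearing nitrogen stands between them.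

The alkyne is `[CH:9]#[CH:7]`, ethyne itself. C9 and C7 each bear one hydrogen, and neither carries a substituent. As drawn the two alkyne carbons are alike, and the labels tell them apart by their partners: C9 is the carbon that meets C4, and C7 is the carbon that meets N2.

The product is `COC(=O)[N:2]1[CH:7]=[CH:9][CH2:4][N:6]1C`. A ring of five atoms closes, made up of N2, N6, C4, C9 and C7. The bond between the two nitrogens is a single bond on both sides of the arrow and stays in place. In the ring, C4 is a methylene group between N6 and C9. C9 and C7 are the two carbons of the one ring double bond, each still with its hydrogen, and C7 is attached to N2. N2 keeps its ester group and N6 keeps its methyl group. The formal charges of the azomethine imine are gone, and the product is a neutral molecule. Every atom of the two reactants stands in this one product.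

How far a bond has come means the share that it has made of its change in Wiberg bond order between the path's two ends; energies are electronic, at B3LYP-D3(BJ)/def2-SVP, in the gas phase, counted from the complex of the two partners. The barrier comes to 8.8 kcal/mol, the reaction energy to -62.2 kcal/mol. At the saddle point C4-C9 measures 2.32 Å (bond order 0.28) and N2-C7 measures 2.24 Å (bond order 0.25). On the mean the two forming bonds have come 24% of their way at the saddle point; the 57 steps of its class computed alike show a median of 24%, eight of ten between 23% and 26%: this step lies at that median. Halved at the median of their reaction energies, -58.7 kcal/mol, these steps show a median of 24% at the saddle points of the more downhill half and of 25% in the other half: in this class the two halves do not part clearly; this step is of the more downhill half. From class to class: of the 87 classes computed alike, the third whose median reaction energies are the most downhill (-107.9 kcal/mol to -31.5 kcal/mol) has its classes' saddle points at a median of 27%, the middle third 39%, the third at the uphill end (-9.5 kcal/mol to +39.7 kcal/mol) 51%; this step's class, at -58.7 kcal/mol, is of the first third; for related steps textbooks know this direction, the more downhill the earlier the saddle point, as the Hammond postulate.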